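Look at the reaction as drawn, and start with the groups that sit on the reacting atoms: `O=[N+]([O-])c1ccc(/[CH:2]=[CH:6]/[CH2:4][SiH3:1])cc1>>O=[N+]([O-])c1ccc([C@H:2]([CH:6]=[CH2:4])[SiH3:1])cc1`. The step drawn here, read from left to right, is a 1,3-silyl shift of an allylsilane.

What sits on silicon? Si1 carries three hydrogens, and its fourth bond goes to C4. And on C4? It is a methylene carbon, with two hydrogens, the silyl group and a single bond to C6. Along the chain, C6 bears one hydrogen and is joined to C2 by the double bond. C2 bears one hydrogen as well, and its remaining bond goes to a benzene ring. That ring carries a nitro group para to C2, drawn with a positive nitrogen and a negative oxygen. The reacting atoms are four, then: Si1, C4, C6 and C2, three carbons in a row with silicon on one end of the row.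

Which bonds change between the two sides? You can name all four from the labels. Si1-C2 is the new bond, and Si1-C4 breaks. C4-C6 rises to a double bond, and C6-C2 drops to a single bond. So one bond forms, one breaks, and two change their order. Every hydrogen stays on its own atom, and the benzene ring and the nitro group stand the same on both sides of the arrow.

What is new in the product? C2 now bears silicon beside its hydrogen and the benzene ring, and its fourth substituent is a vinyl group with C4 as the terminal methylene. With four different substituents, C2 is a stereocentre, drawn with one defined configuration.

B3LYP-D3(BJ)/def2-SVP, gas phase, for energies, geometries and harmonic frequencies alike; in this class one molecule passes through the saddle point, and both barriers count from the reactant at its lowest located minimum. Added here is the change in zero-point energy, the energy that a molecule's vibrations keep even at absolute zero. A correction of -1.0 kcal/mol leads from 46.6 kcal/mol in electronic energy to 45.6 kcal/mol with zero-point energy. 145 reactions counted for the class: a median correction of -1.1 kcal/mol, four in five between -1.3 kcal/mol and -0.9 kcal/mol. Taking 1.1 kcal/mol off the electronic barrier of each of these reactions gave the one with zero-point energy to within 0.2 kcal/mol in at least four cases in five: the margin to keep. What the median correction gives here, 45.5 kcal/mol, misses the computed 45.6 kcal/mol by 0.1 kcal/mol: inside the margin.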